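Look at this molecule with me: `N#C[C:6]1=[C:2](c2cccc(Cl)c2)[C@H:8]2O[C@@H:3]1[CH:9]=[CH:5]2`. What do you see? C8 and C3 are the bridgeheads, and the oxygen atom links them directly. Two carbon bridges also run between them. One is C5 and C9, a double bond that carries only hydrogens. The other is C2 and C6, a double bond with the chlorophenyl ring on C2 and the cyano group on C6.

What can this structure give up? Either carbon bridge can leave, and that is the fork. Here is the one path: `N#C[C:6]1=[C:2](c2cccc(Cl)c2)[C@H:8]2O[C@@H:3]1[CH:9]=[CH:5]2>>N#C[c:6]1[c:2](-c2cccc(Cl)c2)[cH:8]o[cH:3]1.[CH:5]#[CH:9]`. C8-C5 and C3-C9 break, C9-C5 ends up as the triple bond of acetylene, and the oxygen stays in a furan ring that keeps both substituents. Here is the other path, drawn from the mirror image of the same structure, though either enantiomer can take either path: `N#C[C:6]1=[C:2](c2cccc(Cl)c2)[C@@H:8]2O[C@H:3]1[CH:9]=[CH:5]2>>N#C[C:6]#[C:2]c1cccc(Cl)c1.o1[cH:8][cH:5][cH:9][cH:3]1`. Now C8-C2 and C3-C6 break, C6-C2 ends up as a triple bond in an alkyne that carries the cyano group and the chlorophenyl ring, and the furan that remains has only hydrogens on its carbons.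

So two questions are open for you. How far has each pair of breaking bonds come at its saddle point? And how high is each barrier, counted from the common reactant?

Start with the path that sheds acetylene. The optimised saddle point has C8-C5 at 2.19 Å and C3-C9 at 2.15 Å at the transition state of the loss of less substituted bridge path. To judge progress you need a measure, and here the bond orders are of Wiberg's kind, in the IAO basis, at B3LYP-D3(BJ)/def2-SVP. With that measure, on average the two breaking bonds stand at 61% of their change in bond order at the transition state of the loss of less substituted bridge path. How do the two bonds compare with each other? In the calculation, C8-C5 and C3-C9 are about equally far along at the transition state of the loss of less substituted bridge path.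

Now turn to the path that sheds the substituted alkyne, where the saddle point has C8-C2 at 2.06 Å and C3-C6 at 2.26 Å at the transition state of the loss of more substituted bridge path. For this pair, on average the two breaking bonds stand at 60% of their change in bond order.

How high are the two barriers, then? Throughout, energies are given in electronic energy at ωB97M-V/def2-TZVP//B3LYP-D3(BJ)/def2-SVP in the gas phase, unless something else is named, and a barrier is counted from the reactant at its lowest located minimum. Setting the two saddle points side by side, the calculation finds that going from the loss of less substituted bridge path to the loss of more substituted bridge path lowers the barrier in electronic energy above the reactant at its lowest located minimum at ωB97M-V/def2-TZVP//B3LYP-D3(BJ)/def2-SVP in the gas phase by 3.6 kcal/mol, from 43.3 kcal/mol to 39.7 kcal/mol. The verdict is plain: the loss of more substituted bridge path is favoured over the loss of less substituted bridge path, of the paths computed.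

In what do the two saddle points differ? Take the overall progress of bond breaking: the mean share of their change in bond order that the two breaking bonds have made at the transition state of the loss of less substituted bridge path, 61%, and that at the transition state of the loss of more substituted bridge path, 60%, are about the same. And how evenly does each pair of bonds go? Here, the synchronicity at the transition state of the loss of less substituted bridge path, 0.98, is larger than that at the transition state of the loss of more substituted bridge path, 0.90. Where do the saddle points stand along their paths? In the calculation, the transition state is late in both paths.

What about the separated products on each side? For these, the reaction energy in electronic energy between the separate, relaxed molecules of the two sides at ωB97M-V/def2-TZVP//B3LYP-D3(BJ)/def2-SVP in the gas phase on the loss of more substituted bridge path, 18.1 kcal/mol, is lower than that on the loss of less substituted bridge path, 19.3 kcal/mol. How far does the gap hang on the method? Read this beside the gap you have already seen: the barrier in electronic energy above the reactant at its lowest located minimum at B3LYP-D3(BJ)/def2-SVP in the gas phase on the loss of more substituted bridge path, 32.8 kcal/mol, is lower than that on the loss of less substituted bridge path, 39.6 kcal/mol.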